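`[cH:9]1cc(c[c:1]([c:7]1-[n:8]1[c:10]2[n:6]ccc(c2c[cH:3]1)C)[Br:5])C(C)C`, molecule A, begins at a methyl group on a six-membered ring that holds one nitrogen, N6. Walking round that ring from the methyl carbon leads to N6 and then to C10, an atom shared with a five-membered ring. N8 of that second ring is bonded to C10 and to C3, and it carries a benzene ring through N8-C7. That benzene ring bears an isopropyl group opposite C7.

`c1c(c[cH:18][c:15]([c:17]1Br)-[n:11]1[c:13]2c(n[c:12]1C(F)(F)F)c(nc(C)[n:14]2)N(CC)CCCC)C(C)C`, molecule B, begins at a butyl chain on an amino nitrogen that also carries an ethyl group. The amino nitrogen sits on a six-membered ring with two ring nitrogens, and a methyl group stands on the carbon between them. One of these nitrogens, N14, leads to C13, an atom shared with a five-membered ring. N11 of that ring is bonded to C13 and to C12, and it carries a benzene ring through N11-C15, again with an isopropyl group opposite the axis.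

The step, each time, is a turn around the bond linking two aromatic rings, through the flat form. Both axes join a ring nitrogen of a fused framework to a benzene carbon. Structures and energies were produced by a neural network potential, OrbMol v2. The atoms flanking each axis set the comparison. Next to the axis of molecule A, C3 bears a hydrogen, C10 belongs to a fused ring, C9 bears a hydrogen and C1 bears a bromine. Next to the axis of molecule B, C17 bears a bromine, C18 bears a hydrogen, C13 belongs to a fused ring and C12 bears a trifluoromethyl group. The benzene side is alike in both, and the contrast sits on one flank of the fused framework. These molecules differ in more than the groups next to the axis. Molecule B alone carries the amino group, and its five-membered ring holds a further nitrogen. The potential mimics ωB97M-V/def2-TZVPD.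

The labels of molecule A come first: N6 is bonded to C10, H9 to C9, H3 to C3 and Br5 to C1. Going through the plane brings C10 of molecule A past C9 and C3 past C1. The angle between the two ring planes of molecule A reads 0° at the saddle, against about 60° in the form it leaves and about 60° in the form it reaches. At the transition state the dihedral angle C10-N8-C7-C1 of molecule A comes to 180°. At the saddle point, where C10 of molecule A meets C9, N6···H9 is down to 2.01 Å. Where C3 of molecule A passes C1, the nearest approach is H3···Br5 at 2.36 Å. The axis and the angle beside it complete the geometry. At the transition state N8-C7 of molecule A comes to 1.43 Å; it is 1.42 Å in the form it leaves and 1.42 Å in the form it reaches. The angle N8-C7-C9 of molecule A moves from 119° through 118° at the transition state to 119°.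

In molecule B, N14 is bonded to C13 and H18 to C18, while the trifluoromethyl carbon stands on C12. In the flat form of molecule B C13 lines up with C18, and C12 with C17. The twist about N11-C15 of molecule B moves from about 85° through 12° at the saddle to about 85°. Where C13 of molecule B passes C18, N14···H18 closes to 1.93 Å at the saddle point.

The zero is the first minimum, with gas-phase electronic energy. The rotation takes a climb of 9.6 kcal/mol to the saddle point for molecule A and a climb of 35.4 kcal/mol to the saddle point for molecule B. One starting conformer of each molecule was followed. The end minus the start of molecule A comes to 0.0 kcal/mol, and the two count as level. The end minus the start of molecule B comes to 0.3 kcal/mol, and the two count as level. One transition state was located for each molecule, and more may exist. Set side by side, the two paths pair a hydrogen flank in one framework with a trifluoromethyl flank in the other. The barrier of molecule B is 25.8 kcal/mol higher than that of molecule A.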